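The reactant `N[c:9]1[nH]c(=O)[o:7][cH:6]1` is a five-membered ring. It holds one ring oxygen, O7, one ring nitrogen that bears a hydrogen, and a carbonyl carbon between these two. The remaining two ring atoms are the carbons C6 and C9, which are bonded to each other. C6 carries the hydrogen H6 and is bonded to O7. C9 carries the amino group and is bonded to the ring nitrogen. In the product `N[C@@H:9]1NC(=O)[O+:7]=[C-:6]1` the former H6 stands on C9, which is now a carbon with four single bonds and a stereocentre. C6 has no hydrogen left and is drawn with a negative formal charge, next to a positive formal charge on O7. The step is thus the move of a hydrogen from one carbon to its neighbour: C6-H6 breaks and C9-H6 forms. In the drawn structures the bond C9-C6 drops to a single bond, and C6-O7 rises to a double bond. At the saddle point the atoms C6, H6 and C9 form a three-membered ring, while O7, with its changing bond C6-O7, lies outside that ring.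

The saddle point and the minima on both sides of it were optimised at B3LYP-D3(BJ)/def2-SVP; every other level enters as a single point on these geometries. How high is the barrier of this hydrogen shift, and by how much does the number differ from one level to another? As the convention for what comes next, energies are given in electronic energy at B3LYP-D3(BJ)/def2-SVP in the gas phase, unless something else is named, and a barrier is counted from the minimum at the reactant end of the path.

The dispersion term comes first: at B3LYP-D3(BJ)/def2-SVP, in electronic energy, the D3(BJ) dispersion term moves the barrier, counted from the minimum at the reactant end of the path, by 0.0 kcal/mol, which counts as about the same. For the next level, in electronic energy in the gas phase, the change from B3LYP-D3(BJ)/def2-SVP to M06-2X/def2-TZVP//B3LYP-D3(BJ)/def2-SVP lowers the barrier, counted from the minimum at the reactant end of the path, by 1.7 kcal/mol. For the remaining level, in electronic energy in the gas phase, the change from B3LYP-D3(BJ)/def2-SVP to ωB97M-V/def2-TZVP//B3LYP-D3(BJ)/def2-SVP lowers the barrier, counted from the minimum at the reactant end of the path, by 4.1 kcal/mol.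

The barriers themselves stand in the same order of levels: on the geometries optimised at B3LYP-D3(BJ)/def2-SVP, the saddle point's and those of the minima on both sides, the barrier in electronic energy above the minimum at the reactant end of the path in the gas phase comes to 63.7 kcal/mol at B3LYP-D3(BJ)/def2-SVP, 63.7 kcal/mol at B3LYP/def2-SVP, 62.0 kcal/mol at M06-2X/def2-TZVP and 59.6 kcal/mol at ωB97M-V/def2-TZVP.

What does the step cost from minimum to minimum? At the geometry's own level the calculation finds a reaction energy in electronic energy between the minima at the two ends of the path at B3LYP-D3(BJ)/def2-SVP in the gas phase that comes to 51.0 kcal/mol. With the dispersion term left out, the result is a reaction energy in electronic energy between the minima at the two ends of the path at B3LYP/def2-SVP//B3LYP-D3(BJ)/def2-SVP in the gas phase that comes to 51.3 kcal/mol. The next single points yield a reaction energy in electronic energy between the minima at the two ends of the path at M06-2X/def2-TZVP//B3LYP-D3(BJ)/def2-SVP in the gas phase that comes to 49.0 kcal/mol. The series closes with a reaction energy in electronic energy between the minima at the two ends of the path at ωB97M-V/def2-TZVP//B3LYP-D3(BJ)/def2-SVP in the gas phase that comes to 46.4 kcal/mol.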